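`F/[CH:4]=[CH:9]/[CH:8]=[CH2:1].COC(=O)[C:2](F)=[CH2:7]`

When only the group on C2 of the dienophile is swapped, which quantity changes along with the barrier?

All four members start from the same diene, `C=C/C=C/F`, and the fluoro member shows the common reaction: `F/[CH:4]=[CH:9]/[CH:8]=[CH2:1].COC(=O)[C:2](F)=[CH2:7]>>COC(=O)[C@:2]1(F)[C@H:4](F)[CH:9]=[CH:8][CH2:1][CH2:7]1`. Two bonds form, C1-C7 and C4-C2, and the reacting atoms form a ring of six atoms. C8-C9 rises to a double bond. C1-C8, C9-C4 and C7-C2 each drop to a single bond. The drawn product is a six-membered ring with its one double bond between C8 and C9, and with C2 and C4 as ring neighbours.

The diene carries its fluorine on C4 and has a methylene end at C1. The dienophile has a methylene end at C7, and C2 holds the ester group plus the group that varies. That group sits directly on a reacting atom: C2 is the carbon that bonds to C4, while C7 bonds to C1. The dienophiles, in the order fluoro, bromo, hydroxymethyl, chloro, are `[CH2:7]=[C:2](F)C(=O)OC`, `[CH2:7]=[C:2](Br)C(=O)OC`, `[CH2:7]=[C:2](CO)C(=O)OC` and `[CH2:7]=[C:2](Cl)C(=O)OC`. Three of them put a halogen straight on C2. The hydroxymethyl member puts a carbon there, and that carbon bears the hydroxyl oxygen. Everything else in the drawn structures stays the same across the four.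

Do the barriers sort by that grouping? Convention for all that comes: energies are given in electronic energy at ωB97M-V/def2-TZVP//B3LYP-D3(BJ)/def2-SVP in the gas phase, unless something else is named, and a barrier is counted from the separated molecules. Take the fluoro and bromo members side by side: the barrier in electronic energy above the separated molecules at ωB97M-V/def2-TZVP//B3LYP-D3(BJ)/def2-SVP in the gas phase for the bromo member, 15.9 kcal/mol, is lower than that for the fluoro member, 18.7 kcal/mol. Then hydroxymethyl and chloro: the barrier in electronic energy above the separated molecules at ωB97M-V/def2-TZVP//B3LYP-D3(BJ)/def2-SVP in the gas phase for the hydroxymethyl member, 17.0 kcal/mol, and that for the chloro member, 16.4 kcal/mol, are about the same. The series spans a range of 2.8 kcal/mol between the lowest and the highest value of the barrier in electronic energy above the separated molecules at ωB97M-V/def2-TZVP//B3LYP-D3(BJ)/def2-SVP in the gas phase in the series.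

Things to check, one at a time: the reaction energy, then the saddle point itself.

Start with the reaction energy, for the same drawn ring closure in all four. For the fluoro dienophile the calculation gives a reaction energy for the fluoro member of -48.6 kcal/mol in electronic energy between the separate, relaxed molecules of the two sides at ωB97M-V/def2-TZVP//B3LYP-D3(BJ)/def2-SVP in the gas phase. The bromo dienophile comes out with a reaction energy for the bromo member of -50.4 kcal/mol in electronic energy between the separate, relaxed molecules of the two sides at ωB97M-V/def2-TZVP//B3LYP-D3(BJ)/def2-SVP in the gas phase. Swapping in the hydroxymethyl group yields a reaction energy for the hydroxymethyl member of -46.2 kcal/mol in electronic energy between the separate, relaxed molecules of the two sides at ωB97M-V/def2-TZVP//B3LYP-D3(BJ)/def2-SVP in the gas phase. The chloro dienophile ends at a reaction energy for the chloro member of -49.5 kcal/mol in electronic energy between the separate, relaxed molecules of the two sides at ωB97M-V/def2-TZVP//B3LYP-D3(BJ)/def2-SVP in the gas phase.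

Does the reaction energy go along with the barrier here?

Among the four members, in two of the three pairs that differ in both, the lower barrier in electronic energy above the separated molecules at ωB97M-V/def2-TZVP//B3LYP-D3(BJ)/def2-SVP in the gas phase goes with the lower reaction energy between the separate, relaxed molecules of the two sides, in the other one with the higher: the two do not go one way together; in one further pair the barrier differs though the reaction energy does not.

Now the saddle point itself, and a convention for it: bond orders are Wiberg bond orders in the IAO basis and charges are IAO charges, at B3LYP-D3(BJ)/def2-SVP. In the calculation, the transition state is early in all four members. Which of the two new bonds has come further? Member by member, C1-C7 is further along than C4-C2 at the transition state of the fluoro member, and C1-C7 is further along than C4-C2 at the transition state of the bromo member. Likewise, at the transition state of the hydroxymethyl member, C1-C7 is further along than C4-C2, and C1-C7 is further along than C4-C2 at the transition state of the chloro member.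

How long is C1-C7 in each? The optimised structures have C1-C7 at 2.05 Å at the transition state of the fluoro member and C1-C7 at 2.00 Å at the transition state of the bromo member. Alongside them stand C1-C7 at 2.03 Å at the transition state of the hydroxymethyl member and C1-C7 at 2.00 Å at the transition state of the chloro member.

And C4-C2, the new bond at the carbon with the varied group? In rising order of the length of C4-C2 at the transition state: the fluoro member, 2.50 Å; the hydroxymethyl member, 2.58 Å; the chloro member, 2.63 Å, and the bromo member, 2.64 Å, about the same.

Does the C4-C2 distance at the transition state go along with the barrier?

Among the four members, in every pair that differs in both, the lower barrier in electronic energy above the separated molecules at ωB97M-V/def2-TZVP//B3LYP-D3(BJ)/def2-SVP in the gas phase goes with the longer C4-C2 distance at the transition state.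

Now the charges at the two dienophile carbons. At the methylene end, in rising order of the charge on C7 at the transition state: the fluoro member, -0.27 e; the chloro member, -0.24 e, and the bromo member, -0.23 e, and the hydroxymethyl member, -0.23 e, about the same. At the carbon carrying the group that varies, in rising order of the charge on C2 at the transition state: the bromo member, -0.15 e; the chloro member, -0.10 e, and the hydroxymethyl member, -0.10 e, about the same; the fluoro member, 0.20 e.

Does the charge on C2 go along with the barrier?

Among the four members, in every pair that differs in both, the lower barrier in electronic energy above the separated molecules at ωB97M-V/def2-TZVP//B3LYP-D3(BJ)/def2-SVP in the gas phase goes with the more negative charge on C2 at the transition state.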